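Begin at the reactant end of the path, before any bond has started to change. What stands there is one open chain, and the whole step is drawn as `COC(=O)C[C:1]([N-:2][N+:4]#[C:5]C)=[O:7]>>COC(=O)C[c:1]1[n:2][n:4][c:5](C)[o:7]1`. As drawn, from left to right, this step is a ring closure of an N-acyl nitrile imine to a 1,3,4-oxadiazole.

What is the reactant, atom by atom? Read from the left, it starts with a methyl ester group, and a methylene group links that ester to the carbonyl carbon C1. C1 has a double bond to the oxygen O7 and a single bond to the nitrogen N2. N2 carries a formal negative charge and is joined to N4, which carries a formal positive charge. N4 has a triple bond to C5, and C5 bears a methyl group. The two formal charges stand on neighbouring nitrogens and cancel, so the molecule as a whole is neutral.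

What is the product? It is a neutral molecule with a five-membered ring of two carbons, two nitrogens and one oxygen. Going round that ring, the atoms run C1, N2, N4, C5, O7 and back to C1. Both formal charges are gone from the drawing.

Which bonds change on the way? One bond forms: C5-O7, the new bond that closes the ring, joining the carbonyl oxygen to the carbon at the far end of the chain. None is drawn as breaking, and every atom of the chain stays attached to its neighbours. Three bonds change their order instead. Written with localised bonds, the ring has one double bond between C1 and N2 and another between N4 and C5. So N2-C1 gains double-bond character. C1-O7 drops to a single bond. C5-N4 gives up its triple bond and drops to a double bond.

What do the reacting atoms bear? C1 keeps its methylene group, with the ester group one atom further out. C5 keeps its methyl group. N2, N4 and O7 bear no group at all, in the reactant or in the product. No bond of the ester group changes, and no hydrogen moves.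

Counted from the minimum at the reactant end of the path, the energies are electronic, at B3LYP-D3(BJ)/def2-SVP in the gas phase; how far a bond has come is measured by the share made of its change in Wiberg bond order from end to end of the path. 6.8 kcal/mol is the barrier, -31.7 kcal/mol the reaction energy. At the saddle point C5-O7 measures 2.32 Å (bond order 0.21).

There the forming bond has come 15% of its way; in its class, 97 steps computed alike, the median is 16% and eight of ten lie between 15% and 17%: this step lies at the lower edge of that span, within a point of its end. Cut in two at their median reaction energy, -31.8 kcal/mol, these steps stand so: the more downhill half has its saddle points at a median of 16%, the other half at 16%: within a point of each other: in this class the two halves do not part; this step is of the less downhill half. Its class beside two others computed alike, in the order of their median reaction energies; each gives that median and the median of how far the bonds have come at the saddle points: 54 steps of the kind a 1,3-dipolar cycloaddition of a nitrile imine to a carbonyl group: -42.9 kcal/mol, 26%; this step's own class, 97 steps: -31.8 kcal/mol, 16%; 60 steps of the kind a four-centre elimination of a hydrogen halide: +14.1 kcal/mol, 50%. Eight of ten or more of the steps of this step's class keep within one point of its median; allow for as much on a next step of the class. This step's reaction energy is better taken from ωB97M-V/def2-TZVP, which on the same geometries gives -40.0 kcal/mol. At ωB97M-V/def2-TZVP the median reaction energy for this step's class would be about -41 kcal/mol in place of -31.8 kcal/mol.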